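What sits on the reacting atoms of this alkyne and this borane, and which bonds are new once the two have reacted?

Start with the groups on those atoms as drawn: `CO[C:4]#[CH:2].c1ccc2c(c1)O[BH:9]O2>>CO[C:4](=[CH2:2])[B:9]1Oc2ccccc2O1`.

As drawn, from left to right, this step is a hydroboration of an alkyne by a free monomeric borane, boron and hydrogen adding to one side over four centres.

On the left stand two molecules. In the alkyne, C4 carries a methoxy group through its oxygen, C2 carries one hydrogen of its own, and C4-C2 is the triple bond between them. The borane is a benzene ring fused to a five-membered ring made of one boron, two oxygens and two carbons of the benzene ring. Its boron, B9, has three neighbours: the two ring oxygens and the hydrogen H9.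

On the right stands one molecule, an alkene that holds all the atoms of both partners. C4-B9 forms between the carbon bearing the methoxy group and the boron. C2-H9 forms at the other alkyne carbon. B9-H9 breaks, and H9 passes from B9 to C2. C4-C2 is a double bond on this side. C4 has the methoxy oxygen, B9 and C2 as its neighbours. C2 is a methylene end with two hydrogens, the former H9 and the one it brought. B9 has the two ring oxygens and C4 as its neighbours.

By reaction energy is meant the difference between the separate, relaxed molecules of the two sides; only the level of the energy changes: the geometries are those of B3LYP-D3(BJ)/def2-SVP; the comparison is of electronic energies in the gas phase.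

The reaction energy of this step is -56.2 kcal/mol at M06-2X/def2-TZVP, -58.5 kcal/mol at ωB97M-V/def2-TZVP: a shift of -2.3 kcal/mol.

Within the class, over 104 counted steps, the shift has a median of -1.9 kcal/mol, eight of ten from -2.3 kcal/mol to -1.4 kcal/mol; among those counted, this step lies at the lower end of that span.

For a further step of this class, the reaction energy at ωB97M-V/def2-TZVP is estimated as the one at M06-2X/def2-TZVP less 1.9 kcal/mol, with a margin of 0.5 kcal/mol (how far the span above reaches from its median); it is the shift's spread that the margin measures: how near either level comes to the true value is another matter.

Worked on this step, -56.2 kcal/mol less 1.9 kcal/mol makes -58.1 kcal/mol, against -58.5 kcal/mol at ωB97M-V/def2-TZVP, a gap of 0.4 kcal/mol, inside the margin.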